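Every member of this series pairs one dienophile with a diene that carries its varied group on an inner carbon. The reaction as drawn for the methyl member is `C[C:4]([CH:8]=[CH2:3])=[CH2:7].O=[N+]([O-])/[CH:2]=[CH:6]/C(F)(F)F>>C[C:4]1=[CH:8][CH2:3][C@H:2]([N+](=O)[O-])[C@@H:6](C(F)(F)F)[CH2:7]1`. The dienophile `O=[N+]([O-])/[CH:2]=[CH:6]/C(F)(F)F` offers two carbons that take up new bonds: C2 bears the nitro group and C6 bears the trifluoromethyl group. The diene is a row of four carbons, C3, C8, C4 and C7. C3 and C7 are its two methylene ends, C8 carries a hydrogen, and C4 carries the group that varies. The varied group thus sits on neither atom that takes up a new bond. It stands on C4, the neighbour of C7, and C8 lies between C4 and C3.

Two bonds form in every member: C3-C2 forms at the nitro-bearing carbon, and C7-C6 forms at the carbon with the trifluoromethyl group. Along the path, C2-C6 drops to a single bond, C3-C8 and C4-C7 each drop to a single bond, and C8-C4 rises to a double bond. The reacting atoms form a ring of six atoms at the transition state. For the methyl member the product is `C[C:4]1=[CH:8][CH2:3][C@H:2]([N+](=O)[O-])[C@@H:6](C(F)(F)F)[CH2:7]1`, in which the varied group stands on the ring's double bond and C4 lies across the ring from C2.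

Only the group on position 4 changes. The methyl member starts from the diene `C=CC(=C)C`, the chloro member from `C=CC(=C)Cl`, the fluoro member from `C=CC(=C)F`, the methoxy member from `C=CC(=C)OC` and the bromo member from `C=CC(=C)Br`. As drawn, position 4 is joined to carbon in the methyl member, to oxygen in the methoxy member and to a halogen atom in the chloro, fluoro and bromo members. The dienophile and the labels of the reacting atoms stay the same throughout.

From these structures alone, one would expect the group on position 4 to decide the barrier. The forecaster reasoned that this very electron-poor dienophile would impose normal electron demand. It reasoned that whatever raises the diene's filled pi system should lower the barrier. The forecaster judged that the drawn orientation would be the one a donor on C4 favours. The forecaster argued that the methoxy group would be the strongest pi donor of the set and should give the lowest barrier. Its lone pair was expected to feed into the diene and make C3 nucleophilic toward the nitro-bearing carbon, but the forecaster mistook the ends: a donor on C4 makes C7 the nucleophilic end, and the nitro group makes C6 the electrophilic carbon. The forecaster thought that the methyl group would donate more weakly but carry no inductive penalty, and that it would come next. Each halogen was expected to combine a donating lone pair with a sigma-withdrawing pull on the diene's filled levels. The forecaster judged that bromine would donate better and withdraw less than chlorine, and that its large atom would offer attractive contact with the approaching dienophile. The forecaster reasoned that fluorine would have the lowest-lying lone pairs and the strongest inductive pull, and that it would deactivate the diene most. The forecaster expected that the barriers would rise from the methoxy member through the methyl, bromo and chloro members to the fluoro member.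

One convention covers the energies that come next. Unless the sentence names something else, read every energy as electronic energy at ωB97M-V/def2-TZVP on geometries from B3LYP-D3(BJ)/def2-SVP in the gas phase and every barrier as measured from the separated molecules.

Now the five barriers. The blind forecast that the barriers would rise in the order the methoxy member, the methyl member, the bromo member, the chloro member and the fluoro member holds as far as the calculation tells them apart: in rising order of the barrier in electronic energy above the separated molecules at ωB97M-V/def2-TZVP//B3LYP-D3(BJ)/def2-SVP in the gas phase: the methoxy member, 11.1 kcal/mol, and the methyl member, 11.3 kcal/mol, about the same; the chloro member, 12.8 kcal/mol, and the bromo member, 12.9 kcal/mol, and the fluoro member, 13.1 kcal/mol, about the same. These five values span a range of 2.0 kcal/mol between the lowest and the highest value of the barrier in electronic energy above the separated molecules at ωB97M-V/def2-TZVP//B3LYP-D3(BJ)/def2-SVP in the gas phase in the series. The optimised structures also carry energies of their own, and those span a range of 3.3 kcal/mol between the lowest and the highest value of the barrier in electronic energy above the separated molecules at B3LYP-D3(BJ)/def2-SVP in the gas phase in the series.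

Does the reaction energy change from member to member along with the barrier? In rising order of the reaction energy in electronic energy between the separate, relaxed molecules of the two sides at ωB97M-V/def2-TZVP//B3LYP-D3(BJ)/def2-SVP in the gas phase: the methyl member, -55.6 kcal/mol, and the methoxy member, -55.4 kcal/mol, and the bromo member, -55.2 kcal/mol, and the chloro member, -55.1 kcal/mol, about the same; the fluoro member, -53.7 kcal/mol.

How far have the two new bonds come at the saddle point? Charges are IAO charges and bond orders are Wiberg bond orders in the IAO basis, at B3LYP-D3(BJ)/def2-SVP. The transition state is early in all five members. The bonds can be followed one member at a time, in the same order in which the dienes were introduced. With carbon on position 4, C3-C2 has covered 23% of the way to its product bond order at the transition state of the methyl member, and C7-C6 has covered 40% of the way to its product bond order. With chlorine on position 4, C3-C2 has covered 23% of the way to its product bond order at the transition state of the chloro member, and C7-C6 has covered 40% of the way to its product bond order. With fluorine there, C3-C2 has covered 23% of the way to its product bond order at the transition state of the fluoro member, and C7-C6 has covered 40% of the way to its product bond order. Oxygen on position 4 gives the next pair: C3-C2 has covered 18% of the way to its product bond order at the transition state of the methoxy member, and C7-C6 has covered 45% of the way to its product bond order. Bromine completes the set: C3-C2 has covered 24% of the way to its product bond order at the transition state of the bromo member, and C7-C6 has covered 40% of the way to its product bond order.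

The charges remain, one atom at a time, beginning with the diene end beside position 4. In rising order of the charge on C7 at the transition state: the methoxy member, -0.33 e; the fluoro member, -0.30 e; the bromo member, -0.26 e, and the chloro member, -0.26 e, and the methyl member, -0.25 e, about the same. The nitro-bearing carbon comes next, with -0.12 e on C2 at the transition state of the methyl member, -0.12 e on C2 at the transition state of the chloro member and -0.13 e on C2 at the transition state of the fluoro member. The remaining two members have -0.15 e on C2 at the transition state of the methoxy member and -0.11 e on C2 at the transition state of the bromo member. The carbon with the trifluoromethyl group closes this survey, with -0.17 e on C6 at the transition state of the methyl member, -0.17 e on C6 at the transition state of the chloro member and -0.16 e on C6 at the transition state of the fluoro member. Its values in the remaining two members are -0.16 e on C6 at the transition state of the methoxy member and -0.17 e on C6 at the transition state of the bromo member.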